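What stands on the atoms that must react? The reaction as drawn is `O=[N+]([O-])c1cccc([C:5]([CH:1]=[C:4]=[O:8])=[O:3])c1.C[C:7]#[CH:2]>>C[c:7]1[c:4](=[O:8])[cH:1][c:5](-c2cccc([N+](=O)[O-])c2)[o:3][cH:2]1`. C5 carries the aryl ring with its nitro group and is double-bonded to O3. C1 bears one hydrogen and is joined to C4, the ketene carbon that holds O8. In the alkyne, C7 carries the methyl group and C2 is the terminal carbon with its hydrogen. Two bonds must form, O3-C2 and C4-C7.

As drawn, from left to right, this step is a [4+2] cycloaddition of an alpha-oxoketene with an alkyne to a 4H-pyran-4-one.

What can be claimed before any number is seen? From these groups one would expect C4 to be strongly electrophilic. The forecaster reasoned that the ring with the nitro group should activate the four-atom chain further. The forecaster argued that a stiff alkyne and a weakly nucleophilic oxygen end should keep the barrier from being small. The forecaster judged that the reactive ketene and the large driving force would keep the barrier moderate. The forecaster reasoned that trading two pi bonds for two sigma bonds should make the step strongly downhill. A delocalised product ring should add to that.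

Those are arguments, so what has to be pinned down is what a barrier is counted in and from where. Energies are given in electronic energy at ωB97M-V/def2-TZVP//B3LYP-D3(BJ)/def2-SVP in the gas phase, unless something else is named, and a barrier is counted from the separated molecules. The calculation gives a 24.4 kcal/mol barrier in electronic energy above the separated molecules at ωB97M-V/def2-TZVP//B3LYP-D3(BJ)/def2-SVP in the gas phase. On the height of the climb, the blind forecast of 27.0 kcal/mol for the barrier in electronic energy above the separated molecules at ωB97M-V/def2-TZVP//B3LYP-D3(BJ)/def2-SVP in the gas phase was 2.6 kcal/mol too high.

But is that the only sensible count? Set on another zero, the same saddle point shows a 27.6 kcal/mol barrier in electronic energy above the complex of the two partners at ωB97M-V/def2-TZVP//B3LYP-D3(BJ)/def2-SVP in the gas phase. The two zeros can also be compared at the level that supplied the geometries. Counted from the complex of the two partners the barrier in electronic energy at B3LYP-D3(BJ)/def2-SVP in the gas phase is 4.9 kcal/mol higher than counted from the separated molecules. One caution: in a basis of this size each partner borrows the other's basis functions once the two are close, which lowers the complex and the transition state by a few kcal/mol against the separated molecules (basis-set superposition).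

What remains open once the structures stay fixed and only the method is changed? The next comparison keeps every geometry as it was. With the saddle point and the minima on both sides kept as optimised at B3LYP-D3(BJ)/def2-SVP, the barrier in electronic energy above the separated molecules in the gas phase comes to 16.2 kcal/mol at B3LYP-D3(BJ)/def2-SVP, 24.2 kcal/mol at M06-2X/6-311+G(d,p), 25.3 kcal/mol at M06-2X/def2-TZVP, 21.8 kcal/mol at ωB97X-D/def2-SVP and 24.4 kcal/mol at ωB97M-V/def2-TZVP. Measured against the geometry's own level, going from B3LYP-D3(BJ)/def2-SVP to ωB97X-D/def2-SVP//B3LYP-D3(BJ)/def2-SVP, in electronic energy in the gas phase, raises the barrier, counted from the separated molecules, by 5.6 kcal/mol. Next, going from B3LYP-D3(BJ)/def2-SVP to M06-2X/6-311+G(d,p)//B3LYP-D3(BJ)/def2-SVP, in electronic energy in the gas phase, raises the barrier, counted from the separated molecules, by 8.0 kcal/mol. Finally, going from B3LYP-D3(BJ)/def2-SVP to M06-2X/def2-TZVP//B3LYP-D3(BJ)/def2-SVP, in electronic energy in the gas phase, raises the barrier, counted from the separated molecules, by 9.1 kcal/mol.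

And where does the step lead? The path ends with a reaction energy of -57.0 kcal/mol in electronic energy between the minima at the two ends of the path at B3LYP-D3(BJ)/def2-SVP in the gas phase. Next comes a reaction energy of -51.6 kcal/mol in electronic energy between the minima at the two ends of the path at ωB97M-V/def2-TZVP//B3LYP-D3(BJ)/def2-SVP in the gas phase. Beside it stands a reaction energy of -55.1 kcal/mol in electronic energy between the separate, relaxed molecules of the two sides at ωB97M-V/def2-TZVP//B3LYP-D3(BJ)/def2-SVP in the gas phase. The blind forecast of -50.0 kcal/mol for the reaction energy in electronic energy between the separate, relaxed molecules of the two sides at ωB97M-V/def2-TZVP//B3LYP-D3(BJ)/def2-SVP in the gas phase was 5.1 kcal/mol too high.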